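Start with what sits at the reacting atoms in `O=C1CC[N+:7](=[CH2:6])[N-:4]1.CO[C:3]#[C:8]C>>CO[C:3]1=[C:8](C)[N:4]2C(=O)CC[N:7]2[CH2:6]1`: the ring carbonyl carbon is bonded to N4, a ring methylene to N7, a methoxy group to C3 and a methyl group to C8. As drawn, from left to right, this step is a 1,3-dipolar cycloaddition of an azomethine imine to an alkyne.

The left-hand molecule `[CH2:6]=[N+:7]1CCC(=O)[N-:4]1` is a five-membered ring holding both nitrogens, the carbonyl carbon and two methylene carbons. N4 carries the formal negative charge and N7 the formal positive charge, and N7 has a double bond out of the ring to the terminal methylene carbon C6. Its partner `C[C:8]#[C:3]OC` is an open-chain alkyne: C3 and C8 share the triple bond, and each carries one substituent. The product `CO[C:3]1=[C:8](C)[N:4]2C(=O)CC[N:7]2[CH2:6]1` is an uncharged bicycle of two five-membered rings sharing the bond between the two nitrogens. Two bonds form, C6-C3 and N4-C8. C6-N7 drops to a single bond and C3-C8 drops to a double bond, and the formal charges on N4 and N7 are gone. The methoxy end of the new double bond, C3, is bonded to C6, and the methyl end, C8, is bonded to N4. In the product N4 has the carbonyl carbon, N7 and C8 as neighbours, and N7 has C6, N4 and a ring methylene.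

Each reaction energy is taken between the separate, relaxed molecules of the two sides; the two levels differ in how the energy is computed, not in the structures: the geometries are those of B3LYP-D3(BJ)/def2-SVP; the energies are electronic, in the gas phase. The reaction energy of this step is -60.2 kcal/mol at M06-2X/def2-TZVP, -64.7 kcal/mol at ωB97M-V/def2-TZVP, a shift of -4.5 kcal/mol. Within the class, over 448 counted steps, the same change of level shifts the reaction energy by -3.5 kcal/mol in the median, by -4.1 kcal/mol to -2.6 kcal/mol in eight of ten; this step, one of those counted, lies under that span. As to a further step of the class, its reaction energy at M06-2X/def2-TZVP less 3.5 kcal/mol stands for the one at ωB97M-V/def2-TZVP, with a margin of 0.9 kcal/mol, that span's farthest reach from its median; the margin tells how well the one level can stand in for the other in this class, not how accurate either is. Worked on this step, -60.2 kcal/mol less 3.5 kcal/mol makes -63.7 kcal/mol; the value computed at ωB97M-V/def2-TZVP is -64.7 kcal/mol, 1.0 kcal/mol away, outside the margin; taken over unchanged, the value at M06-2X/def2-TZVP would lie 4.5 kcal/mol from the one at ωB97M-V/def2-TZVP.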